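What did the forecaster have in hand, and what did it lack? It had the two drawn structures, `C=[C:5]([CH:9]=[C:2](N)N)[CH:3](C)C` and `C=C=CC(N)(N)C(C)C`, and the list of bonds that change. It had no geometry, no energy and no bond order of any point on the path.

The drawings themselves say this much. C3 is the central carbon of the isopropyl group, bonded in the reactant to C5. C5 is bonded to C9, and C9 to C2, the carbon that bears the two amino groups. In the product C3 stands on C2. C3-C5 breaks and C3-C2 forms. C3, C5, C9 and C2 are the reacting atoms.

From here the forecaster reasoned that a saturated migrating carbon would overlap poorly with both ends of the three-carbon unit at once. It reasoned that the amino groups on C2 would give only limited help, and it expected the climb to be costly. The forecaster judged that the conjugated starting material should be traded for a product of poorer standing, so the transition state should lie late. It pictured the forming contact as the tighter of the two, and the breaking one was expected to be somewhat longer.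

What has to be known first is where C3 sits at the saddle point. The reacting atoms form a ring of four there, and the optimised structure has a C3-C2 distance of 2.41 Å at the transition state. On that contact, the forecast of 2.05 Å for C3-C2 was 0.36 Å too short. The other distance to ask about is the bond being given up, which starts from a C3-C5 distance of 1.53 Å at the reactant end of the path. At the saddle point the geometry shows a C3-C5 distance of 2.28 Å at the transition state. The forecast of 2.25 Å for C3-C5 was 0.03 Å too short, which counts as a hit.

Distances alone do not say how much bonding is left. For that a convention is needed: bond orders are Wiberg bond orders in the IAO basis and charges are IAO charges, at B3LYP-D3(BJ)/def2-SVP. By this measure, C3-C5 has covered 62% of the way to its product bond order at the transition state, and C3-C2 has covered 27% of the way to its product bond order. How far along is the pair as a whole? The computed bond orders say that the two forming and breaking bonds have made 44% of their change in bond order on average. As to the place of the saddle point on the path, the blind forecast that the transition state would be late does not hold: this is a central transition state.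

The remaining question is how high the saddle point lies, and an energy needs its terms stated: what follows is electronic energy at ωB97M-V/def2-TZVP on geometries from B3LYP-D3(BJ)/def2-SVP in the gas phase wherever nothing else is named, with each barrier counted from the minimum at the reactant end of the path. The calculation finds a 96.8 kcal/mol barrier in electronic energy above the minimum at the reactant end of the path at ωB97M-V/def2-TZVP//B3LYP-D3(BJ)/def2-SVP in the gas phase. Set against this figure, the blind forecast of 48.0 kcal/mol for the barrier in electronic energy above the minimum at the reactant end of the path at ωB97M-V/def2-TZVP//B3LYP-D3(BJ)/def2-SVP in the gas phase was 48.8 kcal/mol too low.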